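The forecaster pictured a four-centre exchange of partners on first seeing the structures. The reactant `C#[C:4][O:6][CH2:9][NH:3]C` holds a chain in which C4 is bonded to O6, O6 to C9 and C9 to N3. The products are `[O:6]=[CH2:9]` and `C#[C:4][NH:3]C`. Setting the two sides next to each other shows which bonds change. N3-C4 forms. O6-C4 breaks. C9-N3 breaks. C9-O6 rises to a double bond. The four reacting atoms N3, C9, O6 and C4 make up a ring of four atoms at the saddle point.

The forecaster reasoned that a ring of this size would offer no cyclic stabilisation of the electrons that shift. It reasoned that an exchange of this kind should therefore be costly. The forecaster judged that the oxygen on the alkyne carbon would make that carbon a poor partner for the incoming nitrogen lone pair, which is probably mistaken, as that carbon is the usual electrophilic site of an ynol ether. Following that judgement, the forecaster thought that the oxygen would have to be leaving, with its lone pairs leaning toward the methylene carbon, for the alkyne carbon to accept the nitrogen. It reasoned that bending a linear alkyne carbon into the ring would add to the cost. The forecaster held that the nitrogen would be a good nucleophile. It reasoned that the push of the oxygen lone pair into the methylene carbon should help the carbon-nitrogen bond loosen, which should keep the cost within bounds. The forecaster assumed that the partners would be exchanged synchronously, so that the transition state should be central. It expected the breaking carbon-nitrogen bond to be strongly stretched there. It expected the forming carbon-nitrogen bond to be somewhat shorter than the breaking one.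

The geometry of the saddle point comes next. The calculation gives N3-C4 at 1.47 Å and O6-C4 at 1.83 Å and C9-N3 at 1.58 Å at the transition state. For what follows on bonding, charges are IAO charges and bond orders are Wiberg bond orders in the IAO basis, at B3LYP-D3(BJ)/def2-SVP on the data set's geometries. The forming bond is described by an N3-C4 bond order of 0.89 at the transition state, and the two breaking bonds by an O6-C4 bond order of 0.42 and a C9-N3 bond order of 0.80. The bond within the formaldehyde fragment is described by a C9-O6 bond order of 1.15. Of the two breaking bonds, the bond order of O6-C4 at the transition state, 0.42, is smaller than that of C9-N3, 0.80. On how far each bond has come: N3-C4 stands at 75% of its change in bond order at the transition state, and O6-C4 stands at 63% of its change in bond order. For the other breaking bond, C9-N3 stands at 25% of its change in bond order. Two comparisons can be made within this one picture: N3-C4 is further along than C9-N3 at the transition state, and O6-C4 is further along than C9-N3 at the transition state. Over the whole ring, on average the three forming and breaking bonds stand at 55% of their change in bond order at the transition state, and the calculation gives a synchronicity of 0.73 at the transition state. The guess of a synchronous exchange did not hold, as C9-N3 lags behind the other two bonds. The charges in the ring are also available. The calculation finds a charge of -0.54 e on O6 at the transition state and a charge of -0.11 e on N3. The two carbon atoms carry a charge of 0.08 e on C4 and a charge of 0.10 e on C9.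

The question of height remains. For the energies, the level is B3LYP-D3/TZVP in the gas phase and the energies are given in electronic energy, unless something else is named; a barrier is counted from the reactant as the data set optimised it on its own. The energies are the RGD1 data set's own, at B3LYP-D3/TZVP; the set assigned the saddle point to this reaction with a trained classifier and reports no path followed from it at a DFT level; bond orders and charges are ours, at B3LYP-D3(BJ)/def2-SVP on the data set's geometries. The calculation gives a barrier of 52.0 kcal/mol in electronic energy at B3LYP-D3/TZVP in the gas phase (above the reactant as the data set optimised it on its own). Between the two sides it gives a reaction energy of 10.0 kcal/mol in electronic energy at B3LYP-D3/TZVP in the gas phase (between the molecules of the two sides, each as the data set optimised it on its own). For the back reaction of formaldehyde with the ynamine it gives a 42.0 kcal/mol reverse barrier in electronic energy at B3LYP-D3/TZVP in the gas phase (above the separate products, each as the data set optimised it on its own).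

The guesses can now be taken one at a time. On the height: the blind forecast of 48.0 kcal/mol for the barrier in electronic energy at B3LYP-D3/TZVP in the gas phase (above the reactant as the data set optimised it on its own) came out 4.0 kcal/mol too low. On the look of the saddle point: the blind forecast that the transition state would be central holds: the transition state is central. On the forming bond: the blind forecast of 1.95 Å for N3-C4 at the transition state came out 0.48 Å too long. On the breaking bond at the methylene carbon: the forecast of 2.05 Å for C9-N3 came out 0.47 Å too long.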